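`C[CH:4](C)[CH2:5]/[N:1]=[O+:8]\[CH2-:3]`

A: Begin with the ring in which the bonds change. It has five atoms: C4, C5, N1, O8 and C3. In the reactant `C[CH:4](C)[CH2:5]/[N:1]=[O+:8]\[CH2-:3]` four of its links are already bonds, running from C4 through C5, N1 and O8 to the terminal methylene C3. The fifth link, between C3 and C4, is open.

B: And in the product `C[CH:4](C)[CH2:3][O:8][N:1]=[CH2:5]` the open link sits on the other side of C4. What does that demand of the bonds?

A: C4-C3 forms and C4-C5 breaks. The isopropyl carbon C4, with its two methyl groups, leaves one methylene carbon and is taken up by the other. In the drawing C5 ends as a free methylene doubly bonded to N1, N1-O8 drops from a double to a single bond, and C3 ends as a saturated carbon between O8 and C4.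

B: The formal charges go too, I see. O8 is drawn positive and C3 negative in the reactant, and the product is drawn neutral throughout. So what is open?

A: Three things. Where do C3 and C5 stand relative to C4 at chosen points of the path? Where does the transition state lie? How high is it?

B: We need conventions for that.

A: On the bonds, by bond order is meant the Wiberg bond order in the IAO basis, by charge the IAO charge. On the energies, what follows is electronic energy at B3LYP-D3(BJ)/def2-SVP in the gas phase wherever nothing else is named, with each barrier counted from the minimum at the reactant end of the path.

B: Then take a point close to the reactant end of the stretch. How distant is C3 from C4 there, and what is left of the link to C5?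

A: The calculation gives that at 2% of the stretch of the path in which the bonds change the electronic energy at B3LYP-D3(BJ)/def2-SVP in the gas phase is 16.4 kcal/mol above the minimum at the reactant end of the path, with C4-C3 at 2.69 Å (bond order 0.06), C4-C5 at 1.69 Å (0.90).

B: Next question, then: where is the top?

A: By the calculation, the transition state lies at 42% of the stretch of the path in which the bonds change. And judged by how far the bond changes have come, the transition state is central.

B: What do the two distances around C4 look like at that place?

A: There the calculation has it that at 42% of the stretch of the path in which the bonds change the electronic energy at B3LYP-D3(BJ)/def2-SVP in the gas phase is 34.7 kcal/mol above the minimum at the reactant end of the path, with C4-C3 at 2.41 Å (bond order 0.38), C4-C5 at 2.10 Å (0.49).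

B: Is there a pause anywhere on the way, or is the exchange at C4 a single event?

A: According to the calculation, along the path the bonds change in one stage.

B: Give me the midpoints of both bonds, side by side.

A: The calculation finds that C4-C5 is half changed at 42% of the stretch of the path in which the bonds change, and that C4-C3 is half changed at 50% of that stretch.

B: Now the height itself.

A: For the path's own geometry level the calculation gives a barrier of 34.7 kcal/mol in electronic energy above the minimum at the reactant end of the path at B3LYP-D3(BJ)/def2-SVP in the gas phase.

B: And with the second functional on the same geometries?

A: That calculation gives a barrier of 33.6 kcal/mol in electronic energy above the minimum at the reactant end of the path at ωB97M-V/def2-TZVP//B3LYP-D3(BJ)/def2-SVP in the gas phase.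

B: One look beyond the top, toward the product end. Which methylene carbon holds C4 there, and what energy goes with it?

A: On that side the calculation shows that at 74% of the stretch of the path in which the bonds change the electronic energy at B3LYP-D3(BJ)/def2-SVP in the gas phase is 15.9 kcal/mol above the minimum at the reactant end of the path, with C4-C3 at 2.09 Å (bond order 0.77), C4-C5 at 2.37 Å (0.11).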